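`CCC[CH2:2][CH2:9][O:5][C:6](C)=[O:1]`

An acetoxy group on C9 and a propyl chain on the neighbouring C2 are what the structures place at the reacting atoms of `CCC[CH2:2][CH2:9][O:5][C:6](C)=[O:1]>>CCC[CH:2]=[CH2:9].C[C:6](=[O:5])[OH:1]`. As drawn, from left to right, this step is an ester pyrolysis (syn elimination of an acid from a carboxylic or carbonic ester).

The reactant `CCC[CH2:2][CH2:9][O:5][C:6](C)=[O:1]` is pentyl acetate, an unbranched chain of five carbons joined through its end to the ester oxygen. C9 is the methylene carbon at that end: it bears two hydrogens, C2 and the oxygen O5. C2 is a methylene carbon as well, and it bears the propyl chain, C9, the named hydrogen H2 and one further hydrogen. O5 links C9 to the carbonyl carbon C6, and C6 carries a methyl group and the doubly bonded oxygen O1. All species are neutral as drawn. One molecule stands on the left, and two stand on the right: `C=CCCC` and `CC(=O)O`.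

Two bonds break, H2-C2 and C9-O5, and one bond forms, H2-O1. The hydrogen H2 passes from C2 to the carbonyl oxygen O1 of the same molecule, and the ester oxygen O5 parts from C9. At the saddle point the reacting atoms form a ring of six atoms: C2, C9, O5, C6, O1 and H2. In the products, C2-C9 has risen to a double bond, which makes pentene a terminal alkene with one hydrogen and the propyl chain on C2 and two hydrogens on C9. In acetic acid, O5-C6 has risen to a double bond, C6-O1 has dropped to a single bond, and O1 bears the former H2 as a hydroxyl group.

Barriers from the reactant at its lowest located minimum, in electronic energy, in the gas phase, on geometries optimised at B3LYP-D3(BJ)/def2-SVP. +3.4 kcal/mol: by so much this step's barrier moves from B3LYP-D3(BJ)/def2-SVP, 48.7 kcal/mol, to ωB97M-V/def2-TZVP, 52.1 kcal/mol. That move has a median of +4.6 kcal/mol in its class (151 steps computed alike) and runs from +3.5 kcal/mol to +6.4 kcal/mol in eight of ten: this step lies under the lower end of that span. In eight of ten or more of these steps the class's median, added to the barrier at B3LYP-D3(BJ)/def2-SVP, gave the barrier at ωB97M-V/def2-TZVP to within 1.8 kcal/mol: on a next step of the class computed alike allow for that much. For this step too the sum came within the allowance: 53.3 kcal/mol, 1.2 kcal/mol from its barrier at ωB97M-V/def2-TZVP; that allowance is the span's longer side: a step can lie beyond the nearer end of the span and within the allowance; with nothing added the two barriers lie 3.4 kcal/mol apart; this step is one of the 151 steps counted.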